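`CC(=O)[N-:4]/[N+:2](C)=[N:3]/C(F)F.CC(=O)[C:5]#[CH:7]`

Which bonds change in the step below, between which labelled atoms, and what stands at those atoms? An acetyl group sits on N4 and another on C5, a methyl group on N2, a difluoromethyl group on N3 and a hydrogen on C7, as the reaction drawn shows: `CC(=O)[N-:4]/[N+:2](C)=[N:3]/C(F)F.CC(=O)[C:5]#[CH:7]>>CC(=O)[N:4]1[N:2](C)[N:3](C(F)F)[C:5](C(C)=O)=[CH:7]1`. The step drawn here, read from left to right, is a 1,3-dipolar cycloaddition of an azimine to an alkyne. The azimine `CC(=O)[N-:4]/[N+:2](C)=[N:3]/C(F)F` is an open chain of three nitrogen atoms, N4, N2 and N3. N4 carries the formal negative charge and N2 the formal positive charge; N2 is joined to N3 by a double bond and to N4 by a single bond. The alkyne `[CH:7]#[C:5]C(C)=O` is a ketone with its carbonyl carbon bonded to C5, and C5 is joined to the terminal carbon C7 by a triple bond. Two bonds form between the ends of the nitrogen chain and the alkyne carbons: N3-C5 joins the difluoromethyl-bearing nitrogen to the acetyl-bearing carbon, and N4-C7 joins the acetyl-bearing nitrogen to the terminal carbon. N3-N2 drops to a single bond, and C5-C7 drops to a double bond. The product `CC(=O)[C:5]1=[CH:7][N:4](C(C)=O)[N:2](C)[N:3]1C(F)F` is a five-membered ring of N4, N2, N3, C5 and C7, free of formal charges, in which each of the three nitrogen atoms carries three single bonds. The structures are the gas-phase ones throughout, and a solvent model is laid on them in single-point calculations; barriers are told in electronic energy, at B3LYP-D3(BJ)/def2-SVP; as its zero a barrier has the separated molecules. For this step the calculation gives a barrier of 2.9 kcal/mol in the gas phase and of 3.9 kcal/mol in a conductor-like polarizable continuum model of toluene; the shift with the change of medium is +1.0 kcal/mol. With 406 steps of this class counted, eight of ten shifts lie from +0.8 kcal/mol to +3.3 kcal/mol, around a median of +2.0 kcal/mol; this step belongs to those counted and lies within that span. Turning to a further step of this class, to get the barrier in the conductor-like model of toluene, add 2.0 kcal/mol to the one in the gas phase; the margin that goes with the estimate is 1.3 kcal/mol (so far does the span reach from its median); the margin is as wide as the shift scatters in the class and says nothing of a model's accuracy; more than half of the median shift is margin here (1.3 kcal/mol of 2.0 kcal/mol): the direction carries to a further step, the size much less so. Carried out on this step, the rule gives 2.9 kcal/mol plus 2.0 kcal/mol, that is 4.9 kcal/mol; the barrier computed in the conductor-like model of toluene is 3.9 kcal/mol; the two lie 1.0 kcal/mol apart, inside the margin; the barrier in the gas phase, left as it is, lies just as far from the value computed in the conductor-like model of toluene, 1.0 kcal/mol. On the same geometries the more reliable ωB97M-V/def2-TZVP gives this step a gas-phase barrier of 10.2 kcal/mol.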